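A forecast made from the drawing alone had the structures to work with, together with the list of bonds that change, the level and the medium; it had no calculated length, bond order or energy of any kind. The step it faced is `COc1cccc([C:2]2=[C:3](C(F)(F)F)[CH2:7][C:5](=[O:6])[CH2:1]2)c1>>COc1cccc([C:2]([C:3](C(F)(F)F)=[CH2:7])=[CH2:1])c1.[C-:5]#[O+:6]`. As drawn, from left to right, this step is a cheletropic loss of carbon monoxide from a cyclic ketone to a diene.

The ring of the starting ketone has five atoms: C1, C2, C3, C7 and C5. C5 carries the carbonyl oxygen O6 and is joined to the two methylene carbons C1 and C7. C2 and C3 share the ring double bond, and C2 bears the methoxyphenyl group while C3 bears the trifluoromethyl group. C1-C5 and C7-C5 both break, and C5 leaves the ring with O6 as carbon monoxide. On the right of the arrow C1 and C7 are methylene ends: C2-C1 and C7-C3 rise to double bonds, C3-C2 drops to a single bond, and C5-O6 ends as the triple bond of carbon monoxide. The drawing leaves open how far each of these bonds has travelled at the saddle point, and what that costs in energy.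

The forecaster reasoned that the barrier would come from the pair of carbon-carbon sigma bonds, which would have to be largely broken before the new pi bonds and the carbon-oxygen triple bond were complete. The methoxyphenyl group on C2 was mistakenly expected to delocalize developing radical or anionic character at C1, which can spread to C3 but not into a group on the middle carbon of that allyl unit; the group was also expected to lower the energy of the diene through conjugation. That conjugation should trim the barrier somewhat relative to the bare ring, and the trifluoromethyl group should be roughly neutral in this respect. The forecaster thought the trifluoromethyl group on C3 offered no comparable delocalization to C7. It reasoned that C1-C5 should therefore be stretched further than C7-C5 at the saddle point. The forecaster pictured that saddle point roughly midway between the ring and the separated fragments, since bond breaking would be far advanced while the geometries of the diene and of carbon monoxide would still be unrelaxed.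

The search on the computed surface ends at a structure with a single imaginary frequency of 487i cm-1. In the ring, C5 has a C7-C5 distance of 1.53 Å at the reactant end of the path and a C1-C5 distance of 1.53 Å. On the side of the trifluoromethyl group, the optimised geometry has a C7-C5 distance of 2.13 Å at the transition state, and the forecast of 2.15 Å for C7-C5 came out 0.02 Å too long, which counts as a hit. On the aryl side the same geometry has a C1-C5 distance of 2.12 Å; the forecast of 2.32 Å for C1-C5 came out 0.20 Å too long. Setting the two distances side by side, C7-C5 at the transition state, 2.13 Å, and C1-C5, 2.12 Å, are about the same.

The electronic structure comes next, and by bond order is meant the Wiberg bond order in the IAO basis, by charge the IAO charge, at B3LYP-D3(BJ)/def2-SVP. The two bonds that are breaking stand at a C7-C5 bond order of 0.40 at the transition state and a C1-C5 bond order of 0.40. Within the carbon framework of the diene there are a C7-C3 bond order of 1.41, a C2-C1 bond order of 1.41 and a C3-C2 bond order of 1.34. The departing carbonyl unit shows a C5-O6 bond order of 2.28. Its carbon carries 0.39 e on C5 at the reactant end of the path and 0.22 e on C5 at the transition state.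

Progress can be read bond by bond. C7-C5 has covered 58% of the way to its product bond order, and C1-C5 has covered 59% of the way to its product bond order. At the transition state, C1-C5 and C7-C5 are about equally far along, and along the path C1-C5 and C7-C5 change together. The motion at the saddle point tells the same thing in another measure: C7-C5 makes up 49% of the stretching of the two breaking bonds in the imaginary mode, and C1-C5 makes up 51% of the stretching of the two breaking bonds in the imaginary mode. Along the path the bonds change in one stage. The two breaking bonds have made 59% of their change in bond order on average at the transition state. On the position of the saddle point along the path, the blind forecast that the transition state would be central holds: the saddle point is central.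

The energy of the step remains. Unless something else is named, an energy here is an electronic energy at ωB97M-V/def2-TZVP on geometries from B3LYP-D3(BJ)/def2-SVP in the gas phase, and a barrier is counted from the reactant at its lowest located minimum. Across the whole step the calculation has a 26.3 kcal/mol reaction energy in electronic energy between the separate, relaxed molecules of the two sides at ωB97M-V/def2-TZVP//B3LYP-D3(BJ)/def2-SVP in the gas phase. Continuum treatments of two media were also applied to the climb. Going from the gas phase to a conductor-like polarizable continuum model of toluene at B3LYP-D3(BJ)/def2-SVP, in electronic energy, raises the barrier, counted from the reactant at its lowest located minimum, by 1.1 kcal/mol. Going from the gas phase to the SMD (solvation model based on density) continuum model of toluene at B3LYP-D3(BJ)/def2-SVP, in electronic energy, raises the barrier, counted from the reactant at its lowest located minimum, by 3.4 kcal/mol. Going from the gas phase to a conductor-like polarizable continuum model of acetonitrile at B3LYP-D3(BJ)/def2-SVP, in electronic energy, raises the barrier, counted from the reactant at its lowest located minimum, by 1.9 kcal/mol. Going from the gas phase to the SMD (solvation model based on density) continuum model of acetonitrile at B3LYP-D3(BJ)/def2-SVP, in electronic energy, raises the barrier, counted from the reactant at its lowest located minimum, by 4.0 kcal/mol. Back in the isolated molecule, the functionals and basis sets can be compared. On the geometries optimised at B3LYP-D3(BJ)/def2-SVP, the saddle point's and those of the minima on both sides, the barrier in electronic energy above the reactant at its lowest located minimum in the gas phase comes to 55.9 kcal/mol at B3LYP-D3(BJ)/def2-SVP, 55.8 kcal/mol at B3LYP/6-31G(d), 52.2 kcal/mol at B3LYP-D3(BJ)/def2-TZVP, 62.9 kcal/mol at PBE0-D3(BJ)/def2-SVP and 56.8 kcal/mol at ωB97M-V/def2-TZVP. The blind forecast of 48.0 kcal/mol for the barrier in electronic energy above the reactant at its lowest located minimum at ωB97M-V/def2-TZVP//B3LYP-D3(BJ)/def2-SVP in the gas phase came out 8.8 kcal/mol too low.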